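Exam question: in the step `COc1ccc([C:9]2=[C:6](Cl)[C:4](=[O:1])[C:3](=[O:2])[O:10]2)cc1>>COc1ccc([C:9]([C:6](Cl)=[C:4]=[O:1])=[O:10])cc1.[C-:3]#[O+:2]`, which bonds change between which labelled atoms, and what barrier does the calculation give for it?

C9 bears a para-methoxyphenyl group and is joined by a double bond to C6, which carries a chlorine atom. Next to C6 stands C4, a ketone carbon bearing O1. Next to C4 stands C3, a carbonyl carbon bearing O2, and C3 is also bonded to the ring oxygen O10, which links back to C9. These five atoms, O10, C9, C6, C4 and C3, make up the five-membered ring of the reactant `COc1ccc(C2=C(Cl)C(=O)C(=O)O2)cc1`, and none of them bears a hydrogen. The step drawn here, read from left to right, is a loss of carbon monoxide from a furan-2,3-dione to an alpha-oxoketene.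

Two single bonds of the ring break, O10-C3 and C3-C4. This takes C3 out of the ring with O2 still on it, and the pair leaves as `[C-:3]#[O+:2]`, drawn with a negative formal charge on C3 and a positive formal charge on O2. C3-O2 rises to a triple bond. O10 stays on C9, and O10-C9 rises to a double bond, which makes C9 a ketone carbon bearing the para-methoxyphenyl group. C6-C9 drops to a single bond. C4-C6 rises to a double bond. In the open-chain product `COc1ccc([C:9](=[O:10])[C:6](Cl)=[C:4]=[O:1])cc1`, C6 keeps its chlorine atom and C4 is the central carbon of the new ketene unit, with O1 on it through a bond drawn double on both sides of the reaction. The methoxy group and the benzene ring carry no drawn bond change.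

Both barriers are electronic energies in the gas phase, counted from the reactant at its lowest located minimum, on geometries from B3LYP-D3(BJ)/def2-SVP. Between B3LYP-D3(BJ)/def2-SVP and B3LYP-D3(BJ)/def2-TZVP this step's barrier moves by -3.5 kcal/mol: from 36.6 kcal/mol to 33.1 kcal/mol. Among the 219 steps of its class computed alike the median move is -3.4 kcal/mol; between -4.3 kcal/mol and -2.9 kcal/mol lie eight of ten: this step lies inside that span. For a next step of this class computed alike: add the class's median to the barrier at B3LYP-D3(BJ)/def2-SVP and allow for 0.9 kcal/mol: so near the sum came to the barrier at B3LYP-D3(BJ)/def2-TZVP in eight of ten or more of these steps. Held against this step: the sum, 33.2 kcal/mol, lies 0.1 kcal/mol from the barrier at B3LYP-D3(BJ)/def2-TZVP, 33.1 kcal/mol: inside the allowance.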